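What happens to the atoms in this step, and how high is its barrier?

Start with the drawing, `C=[C:9](C)[O:3][NH:1][N:4]=[O:5]>>C=[C:9](C)[N+:4](=[O:5])[NH:1][O-:3]`, and with the groups on the reacting atoms: C9 bears a methyl group and a methylene end, and O3 joins it to N1. In this step, as in every member of its class, a carbon-nitrogen bond forms and a carbon-oxygen bond breaks; the members are steps that start from one molecule, all from two public data sets and recomputed here. Membership goes by the changing bonds and by which of them share an atom, not by what else the molecule bears; the largest member has 10 non-hydrogen atoms.

The reactant is an uncharged open chain with no ring anywhere in it. C9 is an alkene carbon, and O3 stands directly on it. The four atoms O3, N1, N4 and O5 form one unbranched chain on C9. N1 bears the one hydrogen of that chain and is joined to N4. N4 has two neighbours, N1 and O5, and its bond to O5 is drawn double, which makes O5 the terminal oxygen. C9 and N4 have no bond in the reactant: O3 and N1 stand between them along the chain.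

In the step the C9-N4 bond forms and the C9-O3 bond breaks. In the product the alkene carbon C9 bears N4 in place of O3. N4 now has three neighbours, C9, N1 and O5, and carries a formal positive charge. O3, bonded to N1 alone, is a terminal oxygen with a formal negative charge.

In this class one molecule passes through the saddle point; level, geometries and harmonic frequencies: B3LYP-D3(BJ)/def2-SVP; an ideal gas, 298.15 K, 1 atm; barriers count from the minimum at the reactant end of the path. Three terms lead from the electronic barrier to the free energy of activation: zero-point energy, thermal enthalpy, and minus the temperature times the entropy, each as a change. This step's barrier goes from 49.1 kcal/mol in electronic energy to 49.0 kcal/mol in free energy: by -0.1 kcal/mol. In the 111 steps counted for this class the median correction is -1.6 kcal/mol, four in five from -2.4 kcal/mol to -0.5 kcal/mol; this step's correction lies over that range. To estimate a further step of this class, take 1.6 kcal/mol off its electronic barrier and expect to be within 1.1 kcal/mol, as for at least four in five counted steps. For this step the median correction gives 47.5 kcal/mol, the computed barrier 49.0 kcal/mol: a gap of 1.5 kcal/mol, outside the margin.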